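Three bonds are at stake in `COC(=O)[C:2]1([C:3](=[O:8])[N-:4][Cl:6])CC1>>COC(=O)[C:2]1([N:4]=[C:3]=[O:8])CC1.[Cl-:6]`: C2-N4 forms, whereas C2-C3 and N4-Cl6 break. As drawn, from left to right, this step is a Hofmann rearrangement of an N-haloamide anion to an isocyanate and a halide ion.

C2 is a member of the three-membered ring and also bears the ester group, and it carries no hydrogen. Its remaining bond, the one to C3, is the bond that has to give way, and the ring carbon then ends up attached to N4. In the reactant, N4 holds the formal negative charge and the chlorine atom Cl6, and C3 is doubly bound to O8. In the product, the chlorine has departed as a chloride ion, and N4 links C2 to C3. C3-N4 rises to a double bond.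

The drawing leaves the timing open. Does N4-Cl6 break first, with C2 moving once the chlorine has gone? Does C2 shift across to N4 while the chlorine is still attached? Or do all three bonds change in a single event? And where does the negative charge go?

Bond orders are Wiberg bond orders in the IAO basis and charges are IAO charges, at B3LYP-D3(BJ)/ma-def2-SVP (with p functions on hydrogen). The two bonds that have to break start from C2-C3 measuring 1.53 Å at the reactant end of the path and N4-Cl6 measuring 1.81 Å. The saddle point, with a single imaginary frequency of 480i cm-1, has C2-N4 at 1.98 Å and C2-C3 at 1.66 Å and N4-Cl6 at 2.44 Å at the transition state.

How far has each bond come? N4-Cl6 has made 66% of its change in bond order, while C2-N4 has made 31% of its change in bond order and C2-C3 has made 32% of its change in bond order. The bond order of C2-C3 at the transition state, 0.62, is larger than that of N4-Cl6, 0.31. The two remaining bonds at C3 stand at a C3-N4 bond order of 1.67 at the transition state and a C3-O8 bond order of 1.60. On average the three forming and breaking bonds stand at 43% of their change in bond order, and this is a central transition state.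

Do these changes fall into separate events? The path runs in one stage. As for the sequence, along the path N4-Cl6 changes before C2-C3. Likewise, along the path C2-N4 lags behind N4-Cl6. For the migrating carbon, along the path C2-C3 and C2-N4 change together.

The negative charge can be traced on the two atoms of the breaking bond. For chlorine, the calculation places -0.13 e on Cl6 at the reactant end of the path and -0.73 e on Cl6 at the transition state. For nitrogen, it places -0.53 e on N4 at the reactant end of the path and -0.31 e on N4 at the transition state.

How high is the climb to this saddle point, and where does the step end? Energies are given in free energy (harmonic, 1 atm) at B3LYP-D3(BJ)/def2-TZVP//B3LYP-D3(BJ)/ma-def2-SVP (with p functions on hydrogen) in a conductor-like polarizable continuum model of water and a barrier is counted from the minimum at the reactant end of the path, unless something else is named; the geometries were optimised in that medium too. The calculation gives a barrier that comes to 16.3 kcal/mol above the minimum at the reactant end of the path, in free energy (harmonic, 1 atm) at B3LYP-D3(BJ)/def2-TZVP//B3LYP-D3(BJ)/ma-def2-SVP (with p functions on hydrogen) in a conductor-like polarizable continuum model of water. The isocyanate and the chloride ion close the step, with a -43.2 kcal/mol reaction energy between the minima at the two ends of the path, in free energy (harmonic, 1 atm) at B3LYP-D3(BJ)/def2-TZVP//B3LYP-D3(BJ)/ma-def2-SVP (with p functions on hydrogen) in a conductor-like polarizable continuum model of water.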